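On seeing the two structures, the forecaster thought of an ene-like process with an unusual ring opening. The forecaster pictured the imine as the partner that accepts both a carbon and a hydrogen. It reasoned that the three-membered ring would have to play the part normally taken by an alkene with an allylic hydrogen. The forecaster argued that cleaving a carbon-carbon bond of the ring should forgo the polarisation that usually helps an epoxide to open. In the forecaster's view the oxygen lone pairs could help only once the new double bond had begun to appear. The forecaster judged that the imine carbon, with its two methyl groups, would be a poor site for a new carbon-carbon bond. It thought that the migrating hydrogen would come from a methyl group with nothing to activate it. The forecaster assumed a reaction energy close to zero, and it reasoned that this would do nothing to ease a climb made of sigma-bond cleavage and hydrogen transfer in one act. On that reasoning the barrier was expected to lie above that of ordinary ene reactions. The forecaster expected the new carbon-carbon contact at the saddle point to be still rather long. It expected the hydrogen to be roughly midway between its old carbon and the nitrogen. The forecaster concluded that bond making and bond breaking would be comparably advanced, and it guessed a central transition state.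

The drawn structures fix what has to happen. In the reaction `C[C:6](C)=[NH:5].O1[CH2:1][CH:4]1[CH3:2]>>C[C:6](C)([NH2:5])[CH2:1]O[CH:4]=[CH2:2]`, partner A is `[CH3:2][CH:4]1[CH2:1]O1`, which bears C1, C2, C4 and H2, and partner B is `C[C:6](C)=[NH:5]`, which bears N5 and C6. C1 is the methylene carbon of the three-membered ring, C4 is the ring carbon that carries the methyl group, and C2 is the carbon of that methyl group, with H2 attached. C1-C6 forms and H2-N5 forms. C4-C1 breaks and C2-H2 breaks. C4-C2 rises to a double bond, and C6-N5 drops to a single bond. The ring oxygen stays bonded to both C1 and C4, so it ends as the bridge of the vinyl ether `[CH2:2]=[CH:4]O[CH2:1][C:6](C)(C)[NH2:5]`. At the saddle point the reacting atoms H2, C2, C4, C1, C6 and N5 form a ring of six atoms.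

The geometry comes next, beginning with the carbon-carbon contact between the partners. The optimised saddle point has C1-C6 at 2.32 Å at the transition state, against C1-C6 at 1.54 Å at the product end of the path. The blind forecast of 2.15 Å for C1-C6 at the transition state is 0.17 Å shorter than the calculated value. The ring bond that opens is found as C4-C1 at 1.74 Å, where it started as C4-C1 at 1.47 Å at the reactant end of the path. The hydrogen is the remaining question of geometry. Its old bond appears as C2-H2 at 1.68 Å at the transition state, compared with C2-H2 at 1.10 Å at the reactant end of the path. For this length, the blind forecast of 1.40 Å for C2-H2 at the transition state is 0.28 Å shorter than the calculated value. On the nitrogen side the calculation places H2-N5 at 1.11 Å, to be set beside H2-N5 at 1.02 Å at the product end of the path.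

How high does this saddle point lie? As a convention, what follows is electronic energy at ωB97M-V/def2-TZVP on geometries from B3LYP-D3(BJ)/def2-SVP in the gas phase wherever nothing else is named, with each barrier counted from the separated molecules. The geometry level itself yields a barrier of 51.9 kcal/mol in electronic energy above the separated molecules at B3LYP-D3(BJ)/def2-SVP in the gas phase. That figure can be taken apart into what each partner pays and what the pair gets back: the 79.6 kcal/mol of electronic energy to distort partner A, the 11.5 kcal/mol of electronic energy to distort partner B and the electronic interaction energy of -39.2 kcal/mol between them add up to the barrier of 51.9 kcal/mol in electronic energy above the separated molecules at B3LYP-D3(BJ)/def2-SVP in the gas phase. With the refined energies the climb comes out as a barrier of 61.7 kcal/mol in electronic energy above the separated molecules at ωB97M-V/def2-TZVP//B3LYP-D3(BJ)/def2-SVP in the gas phase. Concerning the height, the blind forecast of 58.0 kcal/mol for the barrier in electronic energy above the separated molecules at ωB97M-V/def2-TZVP//B3LYP-D3(BJ)/def2-SVP in the gas phase lies 3.7 kcal/mol under the calculated value.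

What remains is how far each bond has travelled when the top is reached. For this purpose the bond orders are of Wiberg's kind, in the IAO basis and the charges are IAO charges, at B3LYP-D3(BJ)/def2-SVP. For the hydrogen transfer, C2-H2 stands at 77% of its change in bond order at the transition state, and H2-N5 stands at 74% of its change in bond order. For the carbon skeleton, C4-C1 stands at 43% of its change in bond order, and C1-C6 stands at 33% of its change in bond order. Over the whole set, the four forming and breaking bonds have made 57% of their change in bond order on average, and the analysis assigns a synchronicity of 0.78 at the transition state. On the position of the saddle point along the path, the blind forecast that the transition state would be central holds: this is a central transition state.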